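`C[B:1](C)[C@@H:2]1[CH:3]=[CH:5][C:9](c2cccc(F)c2)=[CH:7]1`

The molecule is built on a five-membered carbon ring. The dimethylboryl group sits on C2, the one saturated ring carbon, and C2 also bears a hydrogen. Its ring neighbours are C3 and C7, each of them a carbon of a ring double bond. The fluorophenyl group stands on C9, which is joined to C7 by a double bond and to C5 by a single bond.

What is the step? It is drawn as `C[B:1](C)[C@@H:2]1[CH:3]=[CH:5][C:9](c2cccc(F)c2)=[CH:7]1>>C[B:1](C)[C@H:3]1[CH:2]=[CH:7][C:9](c2cccc(F)c2)=[CH:5]1`. The step drawn here, read from left to right, is a [1,5]-sigmatropic shift of a boryl group around a cyclopentadiene ring. The two sides of this step are mirror images of one molecule, which a drawing without stereo marks does not show: the step is degenerate.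

Which bonds have to change? B1-C3 forms and B1-C2 breaks. In the drawn product, C2-C7 rises to a double bond and C5-C9 rises to a double bond. C3-C5 drops to a single bond, and C9-C7 drops to a single bond. C3 is now the saturated ring carbon, and it carries the boron.

How hard should this walk be? The forecaster pictured a bridged saddle point with the boron over the ring edge between C2 and C3. It reasoned that the empty orbital on boron would share electron density with the ring carbons. The forecaster argued that this orbital should ease the shift. Delocalisation in the bridged structure was expected to help as well.

Where should the step end? The forecaster reasoned that the fluorophenyl group would occupy an equivalent place on both sides. The diene should be conjugated with the aryl ring to the same extent in reactant and product. The boron should stand on a ring carbon of the same type. The forecaster concluded that only conformational details should separate the two in energy.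

How high is the climb? What follows is electronic energy at ωB97M-V/def2-TZVP on geometries from B3LYP-D3(BJ)/def2-SVP in the gas phase wherever nothing else is named, with each barrier counted from the reactant at its lowest located minimum. The calculation finds a barrier of 4.1 kcal/mol in electronic energy above the reactant at its lowest located minimum at ωB97M-V/def2-TZVP//B3LYP-D3(BJ)/def2-SVP in the gas phase. The blind forecast of 12.0 kcal/mol for the barrier in electronic energy above the reactant at its lowest located minimum at ωB97M-V/def2-TZVP//B3LYP-D3(BJ)/def2-SVP in the gas phase lies 7.9 kcal/mol over the calculated value.

Does the level of theory move that height? On the geometries optimised at B3LYP-D3(BJ)/def2-SVP, the saddle point's and those of the minima on both sides, the barrier in electronic energy above the reactant at its lowest located minimum in the gas phase comes to 4.6 kcal/mol at B3LYP-D3(BJ)/def2-SVP, 3.1 kcal/mol at M06-2X/def2-TZVP, 2.0 kcal/mol at PBE0-D3(BJ)/def2-SVP, 3.8 kcal/mol at ωB97X-D/def2-SVP and 4.1 kcal/mol at ωB97M-V/def2-TZVP. One level at a time, going from B3LYP-D3(BJ)/def2-SVP to M06-2X/def2-TZVP//B3LYP-D3(BJ)/def2-SVP, in electronic energy in the gas phase, lowers the barrier, counted from the reactant at its lowest located minimum, by 1.5 kcal/mol. Next, going from B3LYP-D3(BJ)/def2-SVP to PBE0-D3(BJ)/def2-SVP//B3LYP-D3(BJ)/def2-SVP, in electronic energy in the gas phase, lowers the barrier, counted from the reactant at its lowest located minimum, by 2.6 kcal/mol. Then going from B3LYP-D3(BJ)/def2-SVP to ωB97X-D/def2-SVP//B3LYP-D3(BJ)/def2-SVP, in electronic energy in the gas phase, moves the barrier, counted from the reactant at its lowest located minimum, by 0.8 kcal/mol, which counts as about the same.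

And a continuum around the molecule, what does it do to the height? Going from the gas phase to a conductor-like polarizable continuum model of toluene at B3LYP-D3(BJ)/def2-SVP, in electronic energy, moves the barrier, counted from the reactant at its lowest located minimum, by 0.1 kcal/mol, which counts as about the same. Next, going from the gas phase to the SMD (solvation model based on density) continuum model of toluene at B3LYP-D3(BJ)/def2-SVP, in electronic energy, moves the barrier, counted from the reactant at its lowest located minimum, by 0.0 kcal/mol, which counts as about the same. Then going from the gas phase to a conductor-like polarizable continuum model of acetonitrile at B3LYP-D3(BJ)/def2-SVP, in electronic energy, moves the barrier, counted from the reactant at its lowest located minimum, by 0.1 kcal/mol, which counts as about the same. Finally, going from the gas phase to the SMD (solvation model based on density) continuum model of acetonitrile at B3LYP-D3(BJ)/def2-SVP, in electronic energy, moves the barrier, counted from the reactant at its lowest located minimum, by 0.1 kcal/mol, which counts as about the same.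

Where does the step lead? The path ends with a reaction energy of 0.0 kcal/mol in electronic energy between the minima at the two ends of the path at B3LYP-D3(BJ)/def2-SVP in the gas phase. Its two minima show a reaction energy of 0.0 kcal/mol in electronic energy between the minima at the two ends of the path at ωB97M-V/def2-TZVP//B3LYP-D3(BJ)/def2-SVP in the gas phase. The molecules show a reaction energy of 0.0 kcal/mol in electronic energy between the separate, relaxed molecules of the two sides at ωB97M-V/def2-TZVP//B3LYP-D3(BJ)/def2-SVP in the gas phase. The blind forecast of 0.0 kcal/mol for the reaction energy in electronic energy between the separate, relaxed molecules of the two sides at ωB97M-V/def2-TZVP//B3LYP-D3(BJ)/def2-SVP in the gas phase is exactly the calculated value and counts as a hit.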